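Read as drawn, `C/[N+:7]([CH2-:4])=[CH:8]\C.C1CC1[C:6]#[CH:9]>>C[N:7]1[CH2:4][CH:9]=[C:6](C2CC2)[C@@H:8]1C` places a methyl group on N7, a further methyl group on C8 and a cyclopropyl group on C6. As drawn, from left to right, this step is a 1,3-dipolar cycloaddition of an azomethine ylide to an alkyne.

The reacting part of the left-hand molecule, `[CH2-:4]/[N+:7](C)=[CH:8]/C`, is the chain of C4, N7 and C8. N7 bears a formal positive charge, and the methylene end, C4, bears a formal negative charge. C8 carries one hydrogen and is joined to N7 by a double bond. In the other molecule, `[CH:9]#[C:6]C1CC1`, C6 and C9 share a triple bond, and C9 carries one hydrogen.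

The product, `C[C@H:8]1[C:6](C2CC2)=[CH:9][CH2:4][N:7]1C`, is a neutral five-membered ring made of N7, C4, C9, C6 and C8, with one nitrogen and four carbons. Two bonds are new on this side: C8-C6 and C4-C9. C8-N7 drops to a single bond. C6-C9, a triple bond on the left, stands as a double bond in the ring. The formal charges on N7 and C4 are gone. C8 is now a stereocentre as drawn, bearing its hydrogen and methyl group between N7 and C6. C6 carries no hydrogen, and C4 is a ring methylene bonded to N7 and C9.

Each reaction energy is taken between the separate, relaxed molecules of the two sides; the comparison is of electronic energies in the gas phase; one set of geometries, optimised at B3LYP-D3(BJ)/def2-SVP, serves both levels. From M06-2X/def2-TZVP to ωB97M-V/def2-TZVP this step's reaction energy goes from -86.2 kcal/mol to -91.4 kcal/mol: the reaction energy shifts by -5.2 kcal/mol. In this class, with 482 steps counted, the shift has a median of -5.5 kcal/mol, eight of ten from -6.7 kcal/mol to -4.3 kcal/mol; among those counted, this step lies inside that span. On a further step of the class, take 5.5 kcal/mol off its reaction energy at M06-2X/def2-TZVP to estimate the one at ωB97M-V/def2-TZVP; 1.2 kcal/mol is the margin, that span's farthest reach from its median; what the margin covers is the shift's spread among the counted steps, not the error of either level. Worked on this step, -86.2 kcal/mol less 5.5 kcal/mol makes -91.7 kcal/mol, where ωB97M-V/def2-TZVP gives -91.4 kcal/mol; the two values lie 0.3 kcal/mol apart, inside the margin.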